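`Clc1ccc([N:4]=[N+:6]=[N-:7])cc1.C[C:2](C)=[CH2:1]>>C[C:2]1(C)[N:4](c2ccc(Cl)cc2)[N:6]=[N:7][CH2:1]1`

`C[N:4]=[N+:6]=[N-:7].C[C:2](C)=[CH2:1]>>C[N:4]1[N:6]=[N:7][CH2:1][C:2]1(C)C`

One class holds both reactions shown: taken from left to right as drawn, either one is a 1,3-dipolar cycloaddition of an azide to an alkene.

One group separates the two structures: the substituent on N4 is a 4-chlorophenyl group in the 4-chlorophenyl member and a methyl group in the methyl member. On the left-hand side of each reaction stand two molecules. One is an azide, a chain of the three nitrogen atoms N4, N6 and N7, with a formal positive charge on N6 and a formal negative charge on N7. The other is an alkene whose C1 is a methylene end and whose C2 bears two methyl groups. On the right-hand side stands one molecule, a ring of five atoms running N4, N6, N7, C1, C2 and back to N4, with no formal charges. In both reactions the right-hand side has two bonds that the left-hand side lacks: N4-C2 forms, and N7-C1 forms. C2-C1 drops to a single bond, and N4-N6 drops to a single bond. The changed group is bonded directly to N4 on each side, so it stands on an atom whose bonds change: on the azide chain at the left, on the ring at the right. In the 4-chlorophenyl member the chlorine stands on the phenyl ring, para to the ring carbon bonded to N4.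

The four reaction energies are electronic energies, computed at B3LYP-D3(BJ)/def2-SVP; the four numbers rest on the structures optimised in the gas phase; reaction energies are ranked with their signs, the more negative being the lower, and not ranked at 1.0 kcal/mol or less apart; right-hand side less left-hand side, taken between the separate, relaxed molecules of the two sides: that is either member's reaction energy.

In the gas phase, -25.5 kcal/mol is computed as the reaction energy of the 4-chlorophenyl member, -27.8 kcal/mol as that of the methyl member: the methyl member is lower in reaction energy by 2.3 kcal/mol.

The 4-chlorophenyl member has a reaction energy of -26.7 kcal/mol in a conductor-like polarizable continuum model of toluene, the methyl member one of -28.8 kcal/mol; the methyl member's reaction energy is the lower of the two, by 2.1 kcal/mol.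

Run the methyl member's reaction forwards and the 4-chlorophenyl member's backwards, on paper: the energy of that exchange is the methyl member's reaction energy less the 4-chlorophenyl member's.

Between the gas phase and the conductor-like model of toluene the shifts in reaction energy are -1.2 kcal/mol for the 4-chlorophenyl member, -1.0 kcal/mol for the methyl member: the difference goes from -2.3 kcal/mol to -2.1 kcal/mol, a change of 0.2 kcal/mol.

From 758 reactions of this class 837 pairs were formed and counted: the median sizes are 0.5 kcal/mol for the shift of a reaction energy and 0.3 kcal/mol for the change of a difference; in eight pairs out of ten the change stays at 0.7 kcal/mol or less; a lower member is named in the gas phase in 574 pairs; in the conductor-like model of toluene that member stays lower in 541, gives way in none, and the call is too close in 33; this pair was itself counted for the class.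

For a pair of the class that was not counted, the difference in the conductor-like model of toluene can be put equal to the one in the gas phase, a rule that is off by 0.7 kcal/mol or less eight times out of ten; the ranking is kept in 541 of 574 ranked pairs; single reaction energies are shifted more, but less than twice as much: 0.5 kcal/mol against 0.3 kcal/mol in the median; agreement between the two settings is counted; the accuracy of the continuum model is a separate matter.

For this pair the rule is off by 0.2 kcal/mol, a miss within the 0.7 kcal/mol that covers eight pairs in ten; the methyl member stays the lower member, in the gas phase and in the conductor-like model of toluene.

How often such an estimate holds was counted on some computed cases of the class; for further cases it may hold less often.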